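`C[C:1]1=[CH:2][CH2:5][S:7](=O)(=O)[CH2:9][CH:4]=[C:10]1C#N>>C/[C:1]([CH:2]=[CH2:5])=[C:10](\C#N)[CH:4]=[CH2:9].O=[S:7]=O`

`C[C:1]1=[CH:2][CH2:5][S:7](=O)(=O)[CH2:9][CH:4]=[C:10]1c1cc(F)cc(F)c1>>C/[C:1]([CH:2]=[CH2:5])=[C:10](\c1cc(F)cc(F)c1)[CH:4]=[CH2:9].O=[S:7]=O`

Read from left to right, both reactions drawn here are of one class: each is a cheletropic loss of sulfur dioxide from a 2,7-dihydrothiepine 1,1-dioxide to a hexa-1,3,5-triene whose middle double bond is cis along the chain.

Same in both: a seven-membered ring of six carbons and one sulfur. S7 carries two oxygens and sits between the methylene carbons C5 and C9. C2-C1 and C10-C4 are the ring's two double bonds, and the single bond C1-C10 joins them. A methyl group stands on C1 in both and stays there.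

The bond changes are also shared. C5-S7 and C9-S7 break, and no new bond joins two atoms that were apart. C5-C2, C4-C9 and C1-C10 rise to double bonds. C2-C1 and C10-C4 drop to single bonds.

The one difference is the group on C10: a cyano group in the cyano member, and in the 3,5-difluorophenyl member an aryl ring bound through one of its carbons. Where that puts it: C10 keeps all its neighbours and neither gains nor loses a bond, though both of its ring bonds change order. It is not one of the carbons bound to sulfur. Its neighbour C4 is bound to C9, so the group's ring atom lies two bonds from C9 and three from S7.

Products: S7 departs with both oxygens as sulfur dioxide. The six ring carbons remain as an open chain running C5, C2, C1, C10, C4, C9, with the methyl group on C1 and the member's own group on C10, both on the middle double bond.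

Two barriers that lie 1.0 kcal/mol or less apart count as too close to call; the energies in both media rest on the geometries optimised in the gas phase; the barriers are told in electronic energy, all of them at B3LYP-D3(BJ)/def2-SVP; both members' barriers are counted from the reactant at its lowest located minimum.

In the gas phase the barrier is 21.3 kcal/mol for the cyano member and 23.2 kcal/mol for the 3,5-difluorophenyl member: the two lie 1.9 kcal/mol apart, and the cyano member has the lower barrier.

For the cyano member the barrier in a conductor-like polarizable continuum model of toluene is 22.0 kcal/mol, for the 3,5-difluorophenyl member it is 24.0 kcal/mol: the cyano member has the lower one, by 2.0 kcal/mol.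

The cyano member's barrier moves by +0.7 kcal/mol from the gas phase to the conductor-like model of toluene, the 3,5-difluorophenyl member's by +0.8 kcal/mol; the gap, the 3,5-difluorophenyl member's barrier less the cyano member's, goes from +1.9 kcal/mol to +2.0 kcal/mol: a move of 0.1 kcal/mol.

With 128 pairs of 92 reactions of this class counted, the median size of a barrier's move is 0.7 kcal/mol, that of a gap's move 0.1 kcal/mol; 0.3 kcal/mol or less holds for eight of ten gaps; among the 67 pairs with a called gap in the gas phase the order is the same in the conductor-like model of toluene for 61, the other way round for none and too close to call for 6; this pair is among those counted.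

With a further pair of the class in view, the gap in the gas phase carries over to the conductor-like model of toluene as it is, within 0.3 kcal/mol in eight cases of ten; a single barrier is another matter: its median move, 0.7 kcal/mol, is at least twice the gap's, 0.1 kcal/mol; how true the continuum model is lies outside these numbers.

With 0.1 kcal/mol, the move of this pair's gap lies within the 0.3 kcal/mol that eight of ten keep; the pair's order holds: the cyano member has the lower barrier in the gas phase and in the conductor-like model of toluene.

How often such an estimate holds was counted on some computed cases of the class; for further cases it may hold less often.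

On the same geometries the more reliable ωB97M-V/def2-TZVP gives gas-phase barriers of 37.7 kcal/mol for the cyano member and 40.2 kcal/mol for the 3,5-difluorophenyl member.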